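`COC(OC)/[CH:2]=[S+:8]/[O-:4].FC(F)(F)[C:5]#[C:7]C(F)(F)F>>COC(OC)[C@@H:2]1[S:8][O:4][C:7](C(F)(F)F)=[C:5]1C(F)(F)F`

`C/[CH:2]=[S+:8]/[O-:4].FC(F)(F)[C:5]#[C:7]C(F)(F)F>>C[C@@H:2]1[S:8][O:4][C:7](C(F)(F)F)=[C:5]1C(F)(F)F`

Each of the two reactions drawn here, read from left to right, is a 1,3-dipolar cycloaddition of a sulfine (a thiocarbonyl oxide) to an alkyne.

One thing differs between the two drawings: the group on C2, which is dimethoxymethyl in the dimethoxymethyl member and methyl in the methyl member. The group is bonded straight to C2, and C2 is an atom that gains a new bond. In the dimethoxymethyl member, the carbon attached to C2 carries one hydrogen and two methoxy groups.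

Everything else is shared. In each sulfine, C2 is double-bonded to S8 and also carries one hydrogen. S8 is singly bonded to O4, with a formal plus charge on S8 and a formal minus charge on O4. C2, S8 and O4 are the three atoms of the dipole. The partner in both reactions is one alkyne: C5 and C7 joined by a triple bond, each with a trifluoromethyl group.

Two bonds form: C2-C5 and O4-C7. C2-S8 drops to a single bond, and C5-C7 is triple in the alkyne and double in the product. No bond is drawn as breaking.

Each product is a five-membered ring, running C2, S8, O4, C7, C5 and back to C2, with S8 and O4 now neutral. C2 is a drawn stereocentre carrying its hydrogen and the varied group, and the trifluoromethyl groups stay on C5 and C7, the two carbons of the ring double bond.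

The two barriers have one kind of zero: the separated molecules; at 1.0 kcal/mol or less a gap counts as too close to call; each structure is the one optimised at B3LYP-D3(BJ)/def2-SVP, whatever the level of its energy; the kind of energy and the medium stay the same throughout: electronic energy, in the gas phase.

At B3LYP-D3(BJ)/def2-SVP, the dimethoxymethyl member has a barrier of 2.6 kcal/mol and the methyl member one of 2.9 kcal/mol, a gap of 0.3 kcal/mol: too close to call.

At ωB97M-V/def2-TZVP the calculation gives 14.2 kcal/mol for the dimethoxymethyl member and 12.8 kcal/mol for the methyl member; between the two lies a gap of 1.4 kcal/mol, the methyl member being the lower.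

From B3LYP-D3(BJ)/def2-SVP to ωB97M-V/def2-TZVP the dimethoxymethyl member's barrier moves by +11.6 kcal/mol and the methyl member's by +9.9 kcal/mol; taken as the methyl member's barrier less the dimethoxymethyl member's, the gap is +0.3 kcal/mol at B3LYP-D3(BJ)/def2-SVP and -1.4 kcal/mol at ωB97M-V/def2-TZVP, a move of 1.7 kcal/mol.

Among 562 counted pairs that 457 reactions of the class form, by size, the median move is 10.3 kcal/mol for a barrier and 0.5 kcal/mol for a gap, and eight gaps of ten move by 1.1 kcal/mol or less; where the gap is called at B3LYP-D3(BJ)/def2-SVP, in 276 pairs, the order holds at ωB97M-V/def2-TZVP in 214, turns in none and is too close to call in 62; the count holds this pair too.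

As for a further pair of this class, the gap at ωB97M-V/def2-TZVP is usually found within 1.1 kcal/mol of the gap at B3LYP-D3(BJ)/def2-SVP; against a gap's 0.5 kcal/mol, a barrier's own median move is 10.3 kcal/mol: twice as much or more; what is counted is how the change of level carries through a pair, not the error of either level.

With 1.7 kcal/mol, the move of this pair's gap lies beyond the 1.1 kcal/mol that eight of ten keep; and an order that cannot be called at B3LYP-D3(BJ)/def2-SVP is called at ωB97M-V/def2-TZVP: the lower barrier is the methyl member's.

How often such an estimate holds was counted on some computed cases of the class; for further cases it may hold less often.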